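The diene `CO[C:4]([CH:5]=[CH2:9])=[CH2:8]` has four reacting carbons in a row: C8, C4, C5 and C9. Its methoxy group stands on the inner carbon C4, right next to the methylene end C8. The other methylene end, C9, is joined to C5, which bears a hydrogen. The alkene `O=C/[CH:6]=[CH:1]/C(F)(F)F` has two reacting carbons. C6 bears the aldehyde group, C1 bears the trifluoromethyl group, and the two groups stand trans across the C6-C1 double bond.

Which new bonds can these two molecules make? Each end of the diene must bond to one alkene carbon, and there are two ways to pair them. In the meta pairing C9-C1 and C8-C6 form, as in `CO[C:4]([CH:5]=[CH2:9])=[CH2:8].O=C/[CH:6]=[CH:1]/C(F)(F)F>>CO[C:4]1=[CH:5][CH2:9][C@@H:1](C(F)(F)F)[C@H:6](C=O)[CH2:8]1`. In the para pairing C9-C6 and C8-C1 form, as in `CO[C:4]([CH:5]=[CH2:9])=[CH2:8].O=C/[CH:6]=[CH:1]/C(F)(F)F>>CO[C:4]1=[CH:5][CH2:9][C@@H:6](C=O)[C@H:1](C(F)(F)F)[CH2:8]1`. On either pairing C5-C4 rises to a double bond, while C4-C8, C9-C5 and C6-C1 drop to single bonds. Each pairing comes in an endo and an exo form, which gives four paths from the same starting molecules: exo meta, endo para, endo meta and exo para. All four transition states have a ring of six reacting atoms, and in each the aldehyde carbonyl group is s-cis to the C6-C1 double bond.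

What would one expect from the structures alone? The forecaster reasoned that the methoxy group on C4 would push electron density onto C8 and make it the most nucleophilic end of the diene. It reasoned that the aldehyde on C6 and the trifluoromethyl group would leave C1 as the most electron-poor site of the alkene. The forecaster expected that this match of C8 with C1 would give the para paths the lower barriers. The meta paths would pair C8 with the less electrophilic C6, at a cost in energy. The forecaster thought that the carbonyl of an endo aldehyde would overlap with the developing pi system of the diene. The trifluoromethyl group should offer no such attraction. The forecaster expected that each endo path would have a lower barrier than its exo partner. The forecaster judged that the penalty of the meta pairing would outweigh the endo-exo difference. The barriers should then rise from endo para through exo para and endo meta to exo meta.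

How high are the four barriers? Energies are given in electronic energy at ωB97M-V/def2-TZVP//B3LYP-D3(BJ)/def2-SVP in the gas phase, unless something else is named, and a barrier is counted from the separated molecules. The blind forecast that the barriers would rise in the order the endo para path, the exo para path, the endo meta path and the exo meta path holds: in rising order of the barrier in electronic energy above the separated molecules at ωB97M-V/def2-TZVP//B3LYP-D3(BJ)/def2-SVP in the gas phase: the endo para path, 12.0 kcal/mol; the exo para path, 13.5 kcal/mol; the endo meta path, 14.6 kcal/mol; the exo meta path, 16.1 kcal/mol.

What separates the paths pair by pair? Within the para pair, the endo para path is favoured over the exo para path, of the paths computed. The barrier in electronic energy above the separated molecules at ωB97M-V/def2-TZVP//B3LYP-D3(BJ)/def2-SVP in the gas phase of the endo para path lies 1.5 kcal/mol below that of the exo para path. Within the endo pair, the barrier in electronic energy above the separated molecules at ωB97M-V/def2-TZVP//B3LYP-D3(BJ)/def2-SVP in the gas phase of the endo meta path lies 2.6 kcal/mol above that of the endo para path. Set against the exo meta path, the barrier in electronic energy above the separated molecules at ωB97M-V/def2-TZVP//B3LYP-D3(BJ)/def2-SVP in the gas phase of the endo para path lies 4.1 kcal/mol below that of the exo meta path.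

What lies between the two sides of each reaction? The calculation sets the four side by side, in rising order of the reaction energy in electronic energy between the separate, relaxed molecules of the two sides at ωB97M-V/def2-TZVP//B3LYP-D3(BJ)/def2-SVP in the gas phase: the endo para path, -50.4 kcal/mol, and the exo para path, -50.4 kcal/mol, and the endo meta path, -50.1 kcal/mol, about the same; the exo meta path, -48.7 kcal/mol.

What do the four transition states look like? By bond order is meant the Wiberg bond order in the IAO basis, at B3LYP-D3(BJ)/def2-SVP. The transition state is early in all four paths.

Take the exo meta structure: C9-C1 at the transition state of the exo meta path, 2.07 Å, is shorter than C8-C6, 2.46 Å, and C9-C1 is further along than C8-C6 at the transition state of the exo meta path. The endo para structure has the other pairing: C9-C6 at the transition state of the endo para path, 2.78 Å, is longer than C8-C1, 2.15 Å, and C8-C1 is further along than C9-C6 at the transition state of the endo para path. For the endo meta structure, C8-C6 at the transition state of the endo meta path, 2.47 Å, is longer than C9-C1, 2.19 Å. The exo para structure has the para pairing again: C9-C6 at the transition state of the exo para path, 2.66 Å, is longer than C8-C1, 2.04 Å, and at the transition state of the exo para path, C8-C1 is further along than C9-C6.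

How even is the work of the two forming bonds at each transition state? In rising order of the synchronicity at the transition state: the endo para path, 0.45; the exo para path, 0.54; the exo meta path, 0.76, and the endo meta path, 0.77, about the same.

And how far have the two forming bonds come on each path? On average the two forming bonds stand at 36% of their change in bond order at the transition state of the exo meta path, and on average the two forming bonds stand at 24% of their change in bond order at the transition state of the endo para path. For the other two paths, on average the two forming bonds stand at 30% of their change in bond order at the transition state of the endo meta path, and on average the two forming bonds stand at 33% of their change in bond order at the transition state of the exo para path.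

Does the share of their change in bond order go along with the barrier here?

Among the four paths, in every pair that differs in both, the lower barrier in electronic energy above the separated molecules at ωB97M-V/def2-TZVP//B3LYP-D3(BJ)/def2-SVP in the gas phase goes with the smaller mean share of their change in bond order that the two forming bonds have made at the transition state; in two further pairs the barrier differs though that share does not.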